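The question is which bonds change between the labelled atoms of this step, and what margin belongs on the barrier of a further step of its class. In `[H]/N=[CH:5]\[C:3](=C)C.C[NH:2][CH:8]=O>>[H]/N=[CH:5]\[NH:2]C.C=[C:3](C)[CH:8]=O`, as drawn, the imine group sits on C5, and the methylene end and a methyl group sit on the neighbouring C3, while in the amide a methyl group sits on N2 and the carbonyl oxygen sits on C8. What changes in this step is this: a carbon-carbon bond forms, a carbon-nitrogen bond forms, a carbon-carbon bond breaks and a carbon-nitrogen bond breaks; the class of this step holds steps that start from two molecules, taken from a public data set and computed anew, that share one pattern of such changes with it. The sorting looks at the changing bonds and at which of them share an atom, at nothing beyond in the molecules; the members hold up to 10 non-hydrogen atoms. The molecule `[H]/N=[CH:5]\[C:3](=C)C` is an imine whose nitrogen carries a hydrogen; C3 is an alkene carbon, and C3-C5 is the single bond that joins it to the imine carbon. The molecule `C[NH:2][CH:8]=O` is a formamide, and N2-C8 is its amide bond. C3 carries no hydrogen, whereas C5, C8 and N2 each carry one. Two bonds break, C3-C5 and N2-C8, and two bonds form, C8-C3 and N2-C5. At the saddle point the reacting atoms make up a ring of four atoms, in the sequence C3, C5, N2, C8. The product `[H]/N=[CH:5]\[NH:2]C`, a formamidine, has N2-C5 as its new bond: C5 now bears two nitrogens, with N2 in the place of C3. The product `C=[C:3](C)[CH:8]=O`, an unsaturated aldehyde, has C8-C3 as its new bond: C8 now bears C3 in the place of N2. B3LYP-D3(BJ)/def2-SVP for energies, geometries and harmonic frequencies alike, ideal gases at 298.15 K and 1 atm each; in this class two molecules meet at the saddle point, and barriers count from the separated molecules. A free energy of activation holds more than the electronic barrier: the changes in zero-point energy and thermal enthalpy, and the entropy change times minus the temperature. This step's barrier goes from 79.9 kcal/mol in electronic energy to 92.8 kcal/mol in free energy: by +12.9 kcal/mol. At the saddle point the two partners travel and tumble as one body; the free motion that is lost shows in the entropy term, +13.6 kcal/mol by itself. Four in five of 34 counted steps of the class show a correction from +12.4 kcal/mol to +15.6 kcal/mol, median +13.6 kcal/mol; this step's correction lies inside that range. For a further step of the class: its electronic barrier plus 13.6 kcal/mol, margin 2.0 kcal/mol: enough in at least four of five counted steps. Checked on this step itself: 93.5 kcal/mol from the rule, 92.8 kcal/mol from the calculation, a distance of 0.7 kcal/mol, inside the margin.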